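What does the step `O=C(C1=C(N)Oc2c([C@H]1CC(=O)OCC#C)cc(-c1ccc(cc1)N)cc2)OC[C:5]#[CH:4].C1CC(CCC1)[N:9]=[N+:2]=[N-:8]>>C#CCOC(C[C@@H]1c2c(OC(=C1C(=O)OC[c:5]1[cH:4][n:9](C3CCCCC3)[n:2][n:8]1)N)ccc(-c1ccc(cc1)N)c2)=O` make and break, what does its transition state look like, and how high is its barrier?

C4-N9 and C5-N8 have to be made, and no bond has to be broken as drawn. Read left to right, the step is a cycloaddition of an azide to a terminal alkyne that gives the 1,4-triazole. C5-C4 is drawn as a triple bond in the substrate and belongs to the new ring in the product. N9-N2 and N2-N8 are drawn as double bonds in the cyclohexyl azide and belong to that ring as well. The product holds a five-membered ring in place of the alkyne and the azide. C4 carries the terminal hydrogen, and C5 carries the methylene group joined to the ester oxygen. N9 carries the cyclohexyl ring, and N8 is the terminal nitrogen of the azide. The substrate holds a second alkyne, on the ester of its side chain, and this group is unchanged in the product. The structures and energies come from OrbMol v2, a neural network potential. The potential was trained to match ωB97M-V with def2-TZVPD. A small network trained on like steps at the potential's target DFT level corrected both geometries and energies.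

With such different groups on C4 and C5, how far apart do the reacting atoms stand at the transition state? The calculation places them at 2.13 Å for C4-N9 and 2.10 Å for C5-N8 in the transition structure. Here Wiberg bond orders and charges stem from GFN2-xTB. How far have the new bonds formed, and what has become of the old ones? The saddle point has C4-N9 with a bond order of 0.27 in the transition state and C5-N8 with a bond order of 0.29. The same structure shows C5-C4 with a bond order of 2.56, N9-N2 with a bond order of 1.50 and N2-N8 with a bond order of 2.03. For comparison, the product has C4-N9 at 1.35 Å at the product end of the path and a C5-N8 distance of 1.36 Å at the product end.

Now the energies. Throughout, counting starts at the two partners' complex, in gas-phase electronic energy. What is the barrier? The calculation yields a barrier of 25.5 kcal/mol. And where does the product lie? The step as a whole has an energy of reaction of -69.1 kcal/mol between the two end minima. A single arrangement and conformer of the partners was followed, and a lower one may exist.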